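How high is the barrier of the step `COc1ccc([C:8]([S:7][CH2:1][CH:5]=[CH2:9])=[CH2:6])cc1>>COc1ccc([C:8](=[S:7])[CH2:6][CH2:9][CH:5]=[CH2:1])cc1`, level by level, and what reaction energy goes with it?

C6-C9 forms and S7-C1 breaks. In the same step C8-S7 rises to a double bond, C1-C5 rises to a double bond, C6-C8 drops to a single bond and C5-C9 drops to a single bond. Along the chain of the reactant, C6 is double-bonded to C8, C8 is bonded to S7, S7 to C1 and C1 to C5, and C5 is double-bonded to C9, so C6 and C9, the two ends of this chain, are the atoms that meet. In the product, C8 carries S7 by a double bond and also a chain of C6, C9, C5 and C1 that ends in C1-C5 as its double bond. The ring carrying the methoxy group stands on C8 in both structures.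

As drawn, from left to right, this step is a Claisen-type [3,3]-sigmatropic rearrangement of an allyl vinyl or allyl aryl ether, sulfide or amine.

At the saddle point the reacting atoms form a ring of six atoms, and its shape is a chair. The saddle point and the minima on both sides were optimised at B3LYP-D3(BJ)/def2-SVP, and every other level here is a single point on those geometries. What barrier and what reaction energy does each level give? How far does each barrier stand from the value at the level of the geometries?

Energies are given in electronic energy at B3LYP-D3(BJ)/def2-SVP in the gas phase and a barrier is counted from the reactant at its lowest located minimum, unless something else is named.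

The calculation gives a barrier of 18.9 kcal/mol in electronic energy above the reactant at its lowest located minimum at B3LYP-D3(BJ)/def2-SVP in the gas phase. For the whole step it gives a -6.6 kcal/mol reaction energy in electronic energy between the reactant and the product, each at its lowest located minimum at B3LYP-D3(BJ)/def2-SVP in the gas phase.

The basis set comes next, with the functional kept. That single point yields a barrier of 20.6 kcal/mol in electronic energy above the reactant at its lowest located minimum at B3LYP-D3(BJ)/def2-TZVP//B3LYP-D3(BJ)/def2-SVP in the gas phase. Its counterpart for the whole step is a -3.9 kcal/mol reaction energy in electronic energy between the reactant and the product, each at its lowest located minimum at B3LYP-D3(BJ)/def2-TZVP//B3LYP-D3(BJ)/def2-SVP in the gas phase. Going from B3LYP-D3(BJ)/def2-SVP to B3LYP-D3(BJ)/def2-TZVP//B3LYP-D3(BJ)/def2-SVP, in electronic energy in the gas phase, raises the barrier, counted from the reactant at its lowest located minimum, by 1.7 kcal/mol.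

Now the basis set stays as it is in the optimisation, and the functional changes. Here the computed value is a barrier of 19.3 kcal/mol in electronic energy above the reactant at its lowest located minimum at PBE0-D3(BJ)/def2-SVP//B3LYP-D3(BJ)/def2-SVP in the gas phase. Alongside it stands a -7.2 kcal/mol reaction energy in electronic energy between the reactant and the product, each at its lowest located minimum at PBE0-D3(BJ)/def2-SVP//B3LYP-D3(BJ)/def2-SVP in the gas phase. Going from B3LYP-D3(BJ)/def2-SVP to PBE0-D3(BJ)/def2-SVP//B3LYP-D3(BJ)/def2-SVP, in electronic energy in the gas phase, moves the barrier, counted from the reactant at its lowest located minimum, by 0.4 kcal/mol: the two values count as about the same.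

Two further functionals remain, each with the basis set of the first single point. One of them delivers a barrier of 23.8 kcal/mol in electronic energy above the reactant at its lowest located minimum at M06-2X/def2-TZVP//B3LYP-D3(BJ)/def2-SVP in the gas phase. The same single point reports a -3.3 kcal/mol reaction energy in electronic energy between the reactant and the product, each at its lowest located minimum at M06-2X/def2-TZVP//B3LYP-D3(BJ)/def2-SVP in the gas phase. Going from B3LYP-D3(BJ)/def2-SVP to M06-2X/def2-TZVP//B3LYP-D3(BJ)/def2-SVP, in electronic energy in the gas phase, raises the barrier, counted from the reactant at its lowest located minimum, by 4.9 kcal/mol.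

The other delivers a barrier of 26.1 kcal/mol in electronic energy above the reactant at its lowest located minimum at ωB97X-D/def2-TZVP//B3LYP-D3(BJ)/def2-SVP in the gas phase. With it comes a -4.5 kcal/mol reaction energy in electronic energy between the reactant and the product, each at its lowest located minimum at ωB97X-D/def2-TZVP//B3LYP-D3(BJ)/def2-SVP in the gas phase. Going from B3LYP-D3(BJ)/def2-SVP to ωB97X-D/def2-TZVP//B3LYP-D3(BJ)/def2-SVP, in electronic energy in the gas phase, raises the barrier, counted from the reactant at its lowest located minimum, by 7.2 kcal/mol.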